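`C[C:5]([CH:6]=[CH2:8])=[CH2:3].CO/[CH:2]=[CH:4]/[N+](=O)[O-]`

The bonds to be made are two: C8-C2 forms, and C3-C4 forms. Nothing comes apart outright, and the remaining changes are changes of bond order. C2-C4 drops to a single bond, C8-C6 drops to a single bond, C5-C3 drops to a single bond, and C6-C5 rises to a double bond.

The four carbons of the new chain come from the diene `C[C:5]([CH:6]=[CH2:8])=[CH2:3]`. It runs C3, C5, C6, C8: C3 and C8 are its two methylene ends, C5 bears the methyl group, and C6 bears a single hydrogen. The other partner is the alkene `CO/[CH:2]=[CH:4]/[N+](=O)[O-]`, drawn E. Each of its two alkene carbons bears one hydrogen and one group: C2 has the methoxy group, attached through oxygen, and C4 has the nitro group, attached through nitrogen. The nitro group is drawn with a positive nitrogen and a negative oxygen, and it stays that way in the product.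

At the transition state the reacting atoms form a ring of six atoms, and the path is exo.

The product is `CO[C@@H:2]1[CH2:8][CH:6]=[C:5](C)[CH2:3][C@H:4]1[N+](=O)[O-]`, a cyclohexene. Its ring of six carbons runs C2, C8, C6, C5, C3, C4 and back to C2. The methyl group stays on C5, now a ring alkene carbon, and C6 is the other alkene carbon, still with its hydrogen. C3 and C8 are now ring methylene groups. The methoxy group stays on C2, next to C8, and the nitro group stays on C4, next to C3. These two groups therefore sit on neighbouring ring carbons, and C3 alone stands between the nitro-bearing carbon and the methyl-bearing carbon. Both C2 and C4 are drawn as stereocentres.

A card of this reaction's class is counted over 50 reactions that we have computed ourselves, each with a path that joins its two ends; each is, as drawn, a Diels-Alder reaction; all of them are computed here along the path that puts the dienophile's carbonyl, cyano or nitro group exo (away from the diene's inner carbons) and places the carbon that bears it 1,3 to the diene's substituted carbon on the new ring, and pair a 2-substituted open-chain diene with an (E)-1,2-disubstituted alkene. The level is ωB97M-V/def2-TZVP//B3LYP-D3(BJ)/def2-SVP in the gas phase, the energies are electronic, and a barrier counts from the separated molecules. The card's barriers have a median of 19.4 kcal/mol; eight of ten lie between 16.4 kcal/mol and 24.2 kcal/mol. As an estimate for a member left out, the median of the others has a mean absolute error of 2.6 kcal/mol; for 54% of the members it lies within two kcal/mol. Left out in its turn, this reaction is given 19.3 kcal/mol. Computed for this reaction itself, the barrier is 23.5 kcal/mol. Among the card's barriers this one lies inside the span that holds eight of ten. The estimate came out 4.2 kcal/mol too low, a miss larger than the card's mean error of 2.6 kcal/mol. At the saddle point, C8-C2 measures 2.07 Å to 2.18 Å in eight of ten of the card's reactions, 2.13 Å by the card's estimate and 2.10 Å in the calculation; C3-C4 measures 2.26 Å to 2.47 Å in eight of ten of the card's reactions, 2.38 Å by the card's estimate and 2.30 Å in the calculation. As judged by how far its bonds have changed, the saddle point is early.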